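The ring of atoms in which the bonds change takes three atoms from one partner and two from the other, in the reaction drawn as `C[N:4]=[N+:8]=[N-:9].C[C:1](C)=[CH2:7]>>C[N:4]1[N:8]=[N:9][C:1](C)(C)[CH2:7]1`. At the transition state the reacting atoms N4, N8, N9, C1 and C7 form a ring of five atoms.

What does each partner bring to that ring? The azide `C[N:4]=[N+:8]=[N-:9]` brings a chain of three nitrogens. N4 carries a methyl group and is double-bonded to N8, which bears a formal positive charge; N8 is double-bonded to N9, the end atom, which bears a formal negative charge. The alkene `[CH2:7]=[C:1](C)C` brings C1 and C7, joined by a double bond: C1 carries two methyl groups, and C7 is a methylene end.

Which atom meets which? The drawn product `C[N:4]1[CH2:7][C:1](C)(C)[N:9]=[N:8]1` settles that. N4, the nitrogen with the methyl group, is joined to C7, and N9 is joined to C1, the carbon with the two methyl groups. Each end of the nitrogen chain is bonded to one carbon of the former alkene, so a ring closes.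

What becomes of the bonds already there? Two bonds form in the same step: N4-C7 and N9-C1. N4-N8 drops to a single bond, and C7-C1 drops to a single bond. N8-N9 is drawn as a double bond on both sides of the arrow. The product as drawn carries no formal charges, and C1 has four single bonds: to N9, to C7 and to its two methyl groups.

How high is the barrier of this step?

No structure was relaxed in a solvent: each number there rests on single points at the gas-phase geometries and is set against the gas phase; energies are electronic, at B3LYP-D3(BJ)/def2-SVP, the barrier counted from the complex of the two partners; 0.5 kcal/mol or less counts as about the same.

The calculation gives a barrier of 20.7 kcal/mol in the gas phase.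

For acetonitrile, the conductor-like model raises the barrier by 0.5 kcal/mol; SMD lowers it by 0.3 kcal/mol: both count as about the same as in the gas phase.

For toluene, the conductor-like model raises the barrier by 0.4 kcal/mol; SMD lowers it by 0.7 kcal/mol: the first counts as about the same as in the gas phase.

In the conductor-like model the barrier comes out about the same in acetonitrile and in toluene: 0.1 kcal/mol apart.

The charges are IAO charges.

The labelled atoms are the three nitrogens of the azide, N4, N8 and N9, and the two alkene carbons, C1 and C7; at them N4-C7 and N9-C1 form, N4-N8 and C7-C1 drop to single bonds, and N8-N9 stands double as drawn on both sides.

The labelled atoms bear 0.34 e less charge, whatever its sign, at the transition state than at the reactant end of the path.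

Take 100 steps computed alike whose labelled atoms bear over 0.10 e less charge, signs aside, at the transition state: acetonitrile in the conductor-like model lowers the barrier in 31 of them, leaves it about the same in 37 and raises it in 32; this step is among the 37 with about the same barrier; in SMD acetonitrile leaves this step's barrier about the same.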